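Which bonds have to be made and broken in `CC(=O)N(C)[C:7]1=[CH:1][C@H:5]2O[C@@H:9]1[CH:6]=[CH:4]2>>CC(=O)N(C)[C:7]#[CH:1].o1[cH:5][cH:4][cH:6][cH:9]1`, and what sits at the atoms that carry them?

The step drawn here, read from left to right, is a retro-Diels-Alder loss of an alkyne from a 7-oxanorbornadiene to a furan.

Two bonds have to be broken, C5-C1 and C9-C7. No bond has to be made between atoms that are apart in the reactant: the other changes are changes of order along bonds that already exist.

The reactant `CC(=O)N(C)[C:7]1=[CH:1][C@@H:5]2[CH:4]=[CH:6][C@H:9]1O2` is a bicycle with C5 and C9 as its bridgeheads, both drawn as stereocentres and each carrying one hydrogen. Three bridges join them. One is the oxygen atom. One is the pair C4 and C6, joined by a double bond, with C4 on C5 and C6 on C9. The third is the pair C1 and C7, also joined by a double bond, with C1 on C5 and C7 on C9. The six carbons form a six-membered ring, and the oxygen bridge closes two five-membered rings across it, one through C4 and C6 and one through C1 and C7.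

C7 bears the amide nitrogen, which also carries a methyl group and an acetyl group. C1, C4 and C6 each bear one hydrogen. Of the two bonds to be broken, C9-C7 ends at the substituted carbon and C5-C1 at the carbon with the hydrogen.

C5-C1 breaks and C9-C7 breaks, and the reactant parts into two molecules. On one side, C7-C1 rises to a triple bond: in the alkyne `[CH:1]#[C:7]N(C)C(C)=O`, C7 keeps the amide nitrogen and C1 keeps its hydrogen. On the other side, C5-C4 and C6-C9 each rise to a double bond and C4-C6 drops to a single bond: the five-membered ring through C4 and C6 stays as the furan `[cH:6]1[cH:4][cH:5]o[cH:9]1`, with its oxygen between C5 and C9 and no stereocentre left.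

In this class one molecule passes through the saddle point; level, geometries and harmonic frequencies: B3LYP-D3(BJ)/def2-SVP; an ideal gas, 298.15 K, 1 atm; barriers count from the reactant at its lowest located minimum.

From electronic to Gibbs free energy a barrier adds three changes: zero-point energy, thermal enthalpy, and entropy times minus the temperature.

This reaction's barrier: 37.6 kcal/mol in electronic energy, 33.6 kcal/mol in free energy; the correction is -4.0 kcal/mol.

The entropy term alone comes to -1.8 kcal/mol: a single molecule keeps its translation and nearly all its rotation on the way to the saddle point.

196 reactions of the class are counted: their median correction is -3.8 kcal/mol, and four of five run from -4.4 kcal/mol to -3.0 kcal/mol; here it lies inside that range.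

A margin of 0.8 kcal/mol around the electronic barrier less 3.8 kcal/mol took in at least four in five of these reactions: keep it for a further reaction.

For this reaction the median correction gives 33.8 kcal/mol, the computed barrier 33.6 kcal/mol: a gap of 0.2 kcal/mol, inside the margin.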